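Groups at the reacting atoms, straight from the drawing: `[N-:6]=[N+:4]=[O:5].CC(C)(C)O/[CH:7]=[CH:3]/C>>CC(C)(C)O[C@@H:7]1[O:5][N:4]=[N:6][C@H:3]1C`

As drawn, from left to right, this step is a 1,3-dipolar cycloaddition of nitrous oxide to an alkene.

Note to self, starting with the alkene: C7 carries the tert-butoxy group through its oxygen, plus one hydrogen. C3 carries a methyl group, plus one hydrogen, and the two groups stand trans across the double bond as drawn. The other molecule is nitrous oxide, a neutral chain of three atoms with no substituents: N6 at one end with a formal minus charge, N4 in the middle with a formal plus charge, O5 at the other end. Two bonds form: O5-C7, on the carbon with the tert-butoxy group, and N6-C3, on the carbon with the methyl group. C7-C3 drops to a single bond, and O5-N4 drops to a single bond. New in the product is a five-membered ring with no formal charges, in which C7 now bears two oxygens, O5 and the tert-butoxy oxygen, and C3 bears N6 and the methyl group.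

Both barriers are electronic energies in the gas phase, counted from the separated molecules, on geometries from B3LYP-D3(BJ)/def2-SVP. 24.3 kcal/mol at B3LYP/def2-SVP, 18.8 kcal/mol at B3LYP-D3(BJ)/def2-SVP: this step's barrier moves by -5.5 kcal/mol between the two. Its class, 284 steps computed alike, has a median of -5.6 kcal/mol for that change, with eight of ten from -6.5 kcal/mol to -4.7 kcal/mol: this step lies inside that span. The B3LYP-D3(BJ)/def2-SVP barrier of a next step computed alike is estimated from its B3LYP/def2-SVP barrier by adding the class's median, and 0.9 kcal/mol is the allowance: eight of ten or more of the steps counted came within the allowance. Left as it stands, this step's 24.3 kcal/mol at B3LYP/def2-SVP lies 5.5 kcal/mol from its barrier at B3LYP-D3(BJ)/def2-SVP; adding the median gives 18.7 kcal/mol and leaves 0.1 kcal/mol: within the allowance. The 284 steps counted include this step.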